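`O=[C:2]1[O:9][CH2:3][C@H:5]1c1ccccn1>>O=[C:2]=[O:9].c1ccc([CH:5]=[CH2:3])nc1`

`CN(C)C(=O)[C@H:5]1[CH2:3][O:9][C:2]1=O>>CN(C)C(=O)[CH:5]=[CH2:3].O=[C:2]=[O:9]`

The pair shown is made of two reactions of a single class: each time, from left to right as drawn, a loss of carbon dioxide from a beta-lactone ([2+2] cycloreversion to an alkene).

The 2-pyridyl member and the dimethylcarbamoyl member each start from one molecule built on a four-membered beta-lactone ring, and each end as two molecules, carbon dioxide and an alkene. On the left-hand side the ring runs from C2 through O9, C3 and C5 back to C2; C2 carries the carbonyl oxygen outside the ring, C3 is a methylene carbon, and C5 bears one hydrogen and the group that varies. On the right-hand side C2 and O9 belong to carbon dioxide, and C5 and C3 to the alkene. The bonds C5-C2 and C3-O9 are gone. C5-C3 rises to a double bond, and O9-C2 rises to a double bond. The one group that is changed stands on C5: a 2-pyridyl group in the 2-pyridyl member, joined through the ring carbon next to its nitrogen, and a dimethylcarbamoyl group in the dimethylcarbamoyl member, joined through its carbonyl carbon. On the left-hand side this group sits on C5, a ring atom whose bond to C2 is gone on the right. On the right-hand side it sits on C5 again, at one end of the new double bond, with C3 the methylene end.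

Right-hand side less left-hand side, taken between the separate, relaxed molecules of the two sides: that is either member's reaction energy; lower means further towards the negative; at 1.0 kcal/mol or less apart, two reaction energies are too close to call; the same structures, optimised at B3LYP-D3(BJ)/def2-SVP, are used for both kinds of energy, and the harmonic frequencies come from that level; the level B3LYP-D3(BJ)/def2-SVP and the gas phase are common to the four reaction energies; each free energy is that of ideal gases at 1 atm and 298.15 K; one molecule ends as two in both reactions: translation and rotation are gained at the cost of vibration, a gain of entropy that the free energy counts and the electronic energy does not. The 2-pyridyl member's reaction energy in electronic energy amounts to -13.0 kcal/mol, the dimethylcarbamoyl member's to -8.5 kcal/mol, so that the 2-pyridyl member lies 4.5 kcal/mol lower. In free energy the reaction energy of the 2-pyridyl member is -26.3 kcal/mol and that of the dimethylcarbamoyl member -23.4 kcal/mol, so that the 2-pyridyl member lies 2.9 kcal/mol lower. Subtracting the 2-pyridyl member's reaction energy from the dimethylcarbamoyl member's gives the energy of a formal exchange: the dimethylcarbamoyl member's reaction forwards, the 2-pyridyl member's backwards. The 2-pyridyl member's reaction energy shifts by -13.3 kcal/mol between electronic energy and free energy; the dimethylcarbamoyl member's shifts by -14.9 kcal/mol; the difference between the two changes by 1.6 kcal/mol, from +4.5 kcal/mol to +2.9 kcal/mol. In this class, where 196 pairs of 106 reactions are counted, one reaction energy shifts by 13.7 kcal/mol and a pair's difference by 0.4 kcal/mol (median sizes); in eight pairs out of ten the difference changes by 0.7 kcal/mol at most; a lower member is named in electronic energy in 140 pairs; in free energy that member stays lower in 133, gives way in none, and the call is too close in 7; this pair is one of the pairs counted for the class. If a pair is a new one of this class, no correction is applied: the difference in electronic energy is taken over in free energy, and eight times out of ten that misses by 0.7 kcal/mol or less; the ranking is kept in 133 of 140 ranked pairs; single reaction energies are shifted at least twice as much, 13.7 kcal/mol against 0.4 kcal/mol in the median; the counts compare one setting with the other and give no verdict on the harmonic treatment. Held against that rule, this pair's difference changes by 1.6 kcal/mol, outside the rule's 0.7 kcal/mol; in electronic energy as in free energy, the lower reaction energy belongs to the 2-pyridyl member.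

How often such an estimate holds was counted on some computed cases of the class; for further cases it may hold less often.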